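`c1cc(S[C:3]([O:4][CH2:7][CH:5]=[CH2:8])=[S:2])ccn1`

The ring of atoms in which the bonds change has six members, S2, C3, O4, C7, C5 and C8, and it can be traced in `c1cc(S[C:3]([O:4][CH2:7][CH:5]=[CH2:8])=[S:2])ccn1>>c1cc(S[C:3](=[O:4])[S:2][CH2:8][CH:5]=[CH2:7])ccn1`.

Which bonds change around this ring? S2-C8 forms and O4-C7 breaks. C3-O4 rises to a double bond and S2-C3 drops to a single bond. C7-C5 rises to a double bond and C5-C8 drops to a single bond. The three carbons C7, C5 and C8 stay bonded in a chain, and the attachment of that chain moves from O4 to S2. The second sulfur on C3, the one carrying the nitrogen-containing ring, stays where it is. The saddle point has the boat shape. As drawn, from left to right, this step is a concerted [3,3] rearrangement of an O-allylic thiono compound to the S-allylic thiolo compound.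

How high is that saddle point? And does its height remain one number when the kind of energy or the point of the count changes?

Unless something else is named, an energy here is an electronic energy at ωB97M-V/def2-TZVP on geometries from B3LYP-D3(BJ)/def2-SVP in the gas phase, and a barrier is counted from the reactant at its lowest located minimum. For this step, the calculation finds a barrier in electronic energy above the reactant at its lowest located minimum at ωB97M-V/def2-TZVP//B3LYP-D3(BJ)/def2-SVP in the gas phase that comes to 31.2 kcal/mol.

What happens when vibrations enter? Zero-point energy is the vibrational energy that a molecule keeps even in its lowest vibrational state. With that term included, the step has a barrier in electronic energy with zero-point energy above the reactant at its lowest located minimum at ωB97M-V/def2-TZVP//B3LYP-D3(BJ)/def2-SVP in the gas phase that comes to 29.9 kcal/mol. At B3LYP-D3(BJ)/def2-SVP in the gas phase, electronic energy with zero-point energy in place of electronic energy lowers the barrier, counted from the reactant at its lowest located minimum, by 1.3 kcal/mol.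

Where does enthalpy place the saddle point? The step has a barrier in enthalpy above the reactant at its lowest located minimum at ωB97M-V/def2-TZVP//B3LYP-D3(BJ)/def2-SVP in the gas phase that comes to 29.6 kcal/mol. At B3LYP-D3(BJ)/def2-SVP in the gas phase, enthalpy in place of electronic energy lowers the barrier, counted from the reactant at its lowest located minimum, by 1.6 kcal/mol.

And free energy? The harmonic treatment brings a barrier in free energy (harmonic, 1 atm) above the reactant at its lowest located minimum at ωB97M-V/def2-TZVP//B3LYP-D3(BJ)/def2-SVP in the gas phase that comes to 29.9 kcal/mol. At B3LYP-D3(BJ)/def2-SVP in the gas phase, free energy (harmonic, 1 atm) in place of electronic energy lowers the barrier, counted from the reactant at its lowest located minimum, by 1.3 kcal/mol.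

What do the low modes do? Their treatment after Grimme brings a barrier in free energy (low modes after Grimme, 1 atm) above the reactant at its lowest located minimum at ωB97M-V/def2-TZVP//B3LYP-D3(BJ)/def2-SVP in the gas phase that comes to 30.1 kcal/mol.

The standard state comes next. The harmonic treatment has a barrier in free energy (harmonic, 1 M) above the reactant at its lowest located minimum at ωB97M-V/def2-TZVP//B3LYP-D3(BJ)/def2-SVP in the gas phase that comes to 29.9 kcal/mol. The treatment after Grimme has a barrier in free energy (low modes after Grimme, 1 M) above the reactant at its lowest located minimum at ωB97M-V/def2-TZVP//B3LYP-D3(BJ)/def2-SVP in the gas phase that comes to 30.1 kcal/mol.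

From where is the climb counted? The minimum at the reactant end of the path is a starting point of its own, and from it the calculation has a barrier in electronic energy above the minimum at the reactant end of the path at ωB97M-V/def2-TZVP//B3LYP-D3(BJ)/def2-SVP in the gas phase that comes to 30.0 kcal/mol.

Where does the step lead? The path shows a -14.6 kcal/mol reaction energy in electronic energy between the minima at the two ends of the path at ωB97M-V/def2-TZVP//B3LYP-D3(BJ)/def2-SVP in the gas phase. It also shows a -13.6 kcal/mol reaction energy in electronic energy between the minima at the two ends of the path at B3LYP-D3(BJ)/def2-SVP in the gas phase.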